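Let us begin with the groups on the reacting atoms, so here is the step as drawn: `CO[c:8]1o[cH:7][cH:2][cH:9]1.Clc1ccc(C[CH:4]=[O:6])cc1>>CO[C@@:8]12O[C@@H:7]([CH:2]=[CH:9]1)[C@@H:4](Cc1ccc(Cl)cc1)[O:6]2`. On the five-membered ring, C8 carries the methoxy group and stands next to the ring oxygen. C7 stands on the other side of that oxygen and carries only hydrogen. In the aldehyde, C4 carries its hydrogen and a methylene group, which in turn bears the chlorinated benzene ring, and O6 is the carbonyl oxygen. Reading across the arrow, we see two bonds form, C7-C4 and C8-O6. C4-O6 drops to a single bond, and C2-C9 rises to a double bond. The transition state here is endo, and its reacting atoms form a ring of six atoms.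

As drawn, from left to right, this step is a hetero-Diels-Alder reaction of a diene with a heterodienophile.

How high is this saddle point? And when we say high, which kind of energy do we mean? Before any number goes on the board, we fix the convention: here the level is ωB97M-V/def2-TZVP//B3LYP-D3(BJ)/def2-SVP in the gas phase, energies are told in electronic energy and a barrier is measured from the separated molecules, save where something else is named. For this saddle point, the calculation finds a barrier that comes to 12.6 kcal/mol above the separated molecules, in electronic energy at ωB97M-V/def2-TZVP//B3LYP-D3(BJ)/def2-SVP in the gas phase.

Now we walk through the kinds of energy, one at a time. With the zero-point energy included, we write down a barrier that comes to 14.7 kcal/mol above the separated molecules, in electronic energy with zero-point energy at ωB97M-V/def2-TZVP//B3LYP-D3(BJ)/def2-SVP in the gas phase. Going from electronic energy to electronic energy with zero-point energy at B3LYP-D3(BJ)/def2-SVP in the gas phase raises the barrier, counted from the separated molecules, by 2.1 kcal/mol.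

The enthalpy of activation is the heat content of the saddle point minus that of the separated molecules, with vibrational and thermal energy and the pressure-volume term included. On that scale, we have a barrier that comes to 13.8 kcal/mol above the separated molecules, in enthalpy at ωB97M-V/def2-TZVP//B3LYP-D3(BJ)/def2-SVP in the gas phase.

Free energy comes next, and the board now carries a barrier that comes to 29.1 kcal/mol above the separated molecules, in free energy (harmonic, 1 atm) at ωB97M-V/def2-TZVP//B3LYP-D3(BJ)/def2-SVP in the gas phase. Going from electronic energy to free energy (harmonic, 1 atm) at B3LYP-D3(BJ)/def2-SVP in the gas phase raises the barrier, counted from the separated molecules, by 16.5 kcal/mol.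

Turning to the treatment of the low modes, we write a barrier that comes to 29.6 kcal/mol above the separated molecules, in free energy (low modes after Grimme, 1 atm) at ωB97M-V/def2-TZVP//B3LYP-D3(BJ)/def2-SVP in the gas phase.

The standard state is our last switch. For the harmonic treatment, we arrive at a barrier that comes to 27.2 kcal/mol above the separated molecules, in free energy (harmonic, 1 M) at ωB97M-V/def2-TZVP//B3LYP-D3(BJ)/def2-SVP in the gas phase. For the low modes, the same switch gives a barrier that comes to 27.7 kcal/mol above the separated molecules, in free energy (low modes after Grimme, 1 M) at ωB97M-V/def2-TZVP//B3LYP-D3(BJ)/def2-SVP in the gas phase.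

Where does the step lead?

We note a reaction energy that comes to 5.6 kcal/mol between the minima at the two ends of the path, in electronic energy at B3LYP-D3(BJ)/def2-SVP in the gas phase.

We also note a reaction energy that comes to -1.0 kcal/mol between the minima at the two ends of the path, in electronic energy at ωB97M-V/def2-TZVP//B3LYP-D3(BJ)/def2-SVP in the gas phase.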